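Five atoms make up the ring of the reacting atoms at the saddle point of `C[C:7](C)=[CH:1][CH2:8][O:4][S@@:3](=O)c1ccc(C#N)cc1>>C[C:7](C)([CH:1]=[CH2:8])[S:3](=O)(c1ccc(C#N)cc1)=[O:4]`: S3, O4, C8, C1 and C7. On the left, S3 carries a doubly bonded oxygen atom, a benzene ring with a cyano group at the para position, and O4. O4 is joined to the methylene carbon C8, C8 is joined to C1, and C1 is double-bonded to C7, which bears two methyl groups. On the right, S3 carries the same benzene ring, its two oxygen atoms and C7. C7 now holds four carbon and sulfur neighbours: two methyl groups, C1 and S3. The chain ends in a double bond between C1 and C8. Reading the two sides against each other, C7-S3 forms and C8-O4 breaks. C1-C8 rises to a double bond, C7-C1 drops to a single bond, and O4-S3 rises to a double bond. The step drawn here, read from left to right, is a [2,3] rearrangement of an allyl sulfinate to an allyl sulfone.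

The saddle point and the minima on both sides were optimised at B3LYP-D3(BJ)/def2-SVP, and every other level here is a single point on those structures. How high does the barrier stand at each level? On which side of zero does the reaction energy fall, and does that side change from level to level? What follows is electronic energy at B3LYP-D3(BJ)/def2-SVP in the gas phase, with each barrier counted from the reactant at its lowest located minimum, wherever nothing else is named. At the level of the geometry, the step faces a 30.4 kcal/mol barrier in electronic energy above the reactant at its lowest located minimum at B3LYP-D3(BJ)/def2-SVP in the gas phase. Between its two ends lies a 2.2 kcal/mol reaction energy in electronic energy between the reactant and the product, each at its lowest located minimum at B3LYP-D3(BJ)/def2-SVP in the gas phase.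

Next come two single points that share one functional and differ in basis set. The first of the pair gives the step a 39.2 kcal/mol barrier in electronic energy above the reactant at its lowest located minimum at M06-2X/6-31G(d)//B3LYP-D3(BJ)/def2-SVP in the gas phase. Beside it stands a -0.3 kcal/mol reaction energy in electronic energy between the reactant and the product, each at its lowest located minimum at M06-2X/6-31G(d)//B3LYP-D3(BJ)/def2-SVP in the gas phase. Going from B3LYP-D3(BJ)/def2-SVP to M06-2X/6-31G(d)//B3LYP-D3(BJ)/def2-SVP, in electronic energy in the gas phase, raises the barrier, counted from the reactant at its lowest located minimum, by 8.8 kcal/mol. What do the same structures give with the second basis set? The answer for the saddle point is a 34.6 kcal/mol barrier in electronic energy above the reactant at its lowest located minimum at M06-2X/def2-TZVP//B3LYP-D3(BJ)/def2-SVP in the gas phase. For the two ends, the calculation has a -8.7 kcal/mol reaction energy in electronic energy between the reactant and the product, each at its lowest located minimum at M06-2X/def2-TZVP//B3LYP-D3(BJ)/def2-SVP in the gas phase. Going from B3LYP-D3(BJ)/def2-SVP to M06-2X/def2-TZVP//B3LYP-D3(BJ)/def2-SVP, in electronic energy in the gas phase, raises the barrier, counted from the reactant at its lowest located minimum, by 4.2 kcal/mol.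

Two other functionals remain, each paired with that second basis set. The first of these assigns the step a 27.6 kcal/mol barrier in electronic energy above the reactant at its lowest located minimum at PBE0-D3(BJ)/def2-TZVP//B3LYP-D3(BJ)/def2-SVP in the gas phase. Its counterpart for the two ends is a -12.1 kcal/mol reaction energy in electronic energy between the reactant and the product, each at its lowest located minimum at PBE0-D3(BJ)/def2-TZVP//B3LYP-D3(BJ)/def2-SVP in the gas phase. Going from B3LYP-D3(BJ)/def2-SVP to PBE0-D3(BJ)/def2-TZVP//B3LYP-D3(BJ)/def2-SVP, in electronic energy in the gas phase, lowers the barrier, counted from the reactant at its lowest located minimum, by 2.8 kcal/mol. The last single point on these structures yields a 31.9 kcal/mol barrier in electronic energy above the reactant at its lowest located minimum at ωB97X-D/def2-TZVP//B3LYP-D3(BJ)/def2-SVP in the gas phase. With it comes a -11.5 kcal/mol reaction energy in electronic energy between the reactant and the product, each at its lowest located minimum at ωB97X-D/def2-TZVP//B3LYP-D3(BJ)/def2-SVP in the gas phase. Going from B3LYP-D3(BJ)/def2-SVP to ωB97X-D/def2-TZVP//B3LYP-D3(BJ)/def2-SVP, in electronic energy in the gas phase, raises the barrier, counted from the reactant at its lowest located minimum, by 1.5 kcal/mol.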